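`Br[c:8]1[cH:3][cH:1]o[cH:7]1.c1csc([CH:5]=[O:2])c1>>Br[C:8]1=[CH:3][C@@H:1]2O[C@H:7]1[C@H:5](c1cccs1)[O:2]2` Of the ring carbons of the bromofuran and the carbon and oxygen atoms of the aldehyde group, whose charge changes toward the negative side by the greatest amount on the way to the transition state?

As drawn, a furan with a bromine substituent meets the aldehyde group of a thiophene carbaldehyde. Two bonds form, C7-C5 and C1-O2, and an oxygen-bridged bicyclic product results, with the thienyl group on the new ring. To name the molecules, partner A is `Br[c:8]1[cH:3][cH:1]o[cH:7]1`, which bears C1, C3, C7 and C8, and partner B is `[O:2]=[CH:5]c1cccs1`, which bears O2 and C5. In the calculation, where the path begins, the two partners lie side by side in one complex.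

The IAO charges on the labelled atoms, at B3LYP-D3(BJ)/def2-SVP, in e, each at the reactant end of the path, at the transition state and at the product end: C7 -0.01, 0.02, 0.07; C8 -0.12, -0.07, -0.08; C3 -0.21, -0.19, -0.19; C1 0.04, 0.20, 0.26; C5 0.24, 0.12, 0.07; O2 -0.40, -0.47, -0.41. C5 is the carbon of the aldehyde group, bonded to the thiophene ring, and among the labelled atoms C5 has become more negative by 0.12 e on the way to the transition state, more than any other. C1 is the furan carbon next to the ring oxygen on the side remote from bromine, and the largest shift toward positive charge among the labelled atoms on the way to the transition state is C1's: 0.16 e.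

The Wiberg bond orders (IAO basis, at B3LYP-D3(BJ)/def2-SVP) of the bonds that change, again at the reactant end of the path, the transition state and the product end: C7-C5 0.01, 0.56, 0.91; C1-O2 0.01, 0.42, 0.91; C8-C3 1.24, 1.57, 1.84; C7-C8 1.58, 1.18, 0.98; C3-C1 1.62, 1.22, 0.97; C5-O2 1.82, 1.31, 0.96. Over the bonds that form or break (C7-C5 and C1-O2), and not over those that only change their order, the synchronicity at the transition state comes to 0.87; at 1 all of them would have gone through the same share of their change in bond order. The furan ring and the aldehyde group both have to be distorted on the way: to reach its shape at the transition state partner A needs 30.7 kcal/mol of electronic energy and partner B 19.3 kcal/mol at B3LYP-D3(BJ)/def2-SVP in the gas phase: the larger part of the distortion is partner A's. Against this cost the calculation sets an electronic interaction energy of -25.8 kcal/mol between the two distorted partners at the transition state at B3LYP-D3(BJ)/def2-SVP in the gas phase. Reactant end of the path, transition state, product end: in that order, the sum of the Wiberg orders of the changing bonds that end at one atom: C5 (C7-C5 and C5-O2): 1.83, 1.87, 1.87, all three within 0.10 of each other; C1 (C1-O2 and C3-C1): 1.63, 1.64, 1.88, the transition state's neither the lowest nor the highest of the three by as much as 0.10. For this endo approach, in which the reacting atoms make up a ring of six, the computed result is a 25.1 kcal/mol barrier in electronic energy above the separated molecules at ωB97M-V/def2-TZVP//B3LYP-D3(BJ)/def2-SVP in the gas phase.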